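The groups beside the reacting atoms can be read off the reaction as drawn, `C[N+:3](C)([O-:8])[CH2:9]/[CH:2]=[CH:7]/c1ccncc1>>C[N:3](C)[O:8][C@H:7](c1ccncc1)[CH:2]=[CH2:9]`: two methyl groups on the nitrogen N3 and a pyridine ring on C7.

The step drawn here, read from left to right, is a [2,3]-Meisenheimer rearrangement of an allylic amine oxide.

The starting molecule has three carbon groups on N3: the two methyl groups and an allylic chain attached through the methylene carbon C9. N3 also bears the oxygen O8. N3 carries a formal positive charge, and O8, which has no other neighbour, carries a formal negative charge. C9 is bonded to C2, and C2 is joined by a double bond to C7. That double bond is drawn trans, with C9 and the pyridine ring on opposite sides of it. C9 bears two hydrogens, while C2 and C7 bear one each. The pyridine ring has six ring atoms and is joined to C7 through the carbon opposite its ring nitrogen. That ring nitrogen is untouched by the bond changes as drawn.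

Four bonds change in this one step. C7-O8 forms, tying the oxygen to the chain carbon that carries the pyridine ring. C9-N3 breaks, which parts the methylene carbon from the nitrogen. C2-C9 rises to a double bond. C7-C2 drops to a single bond. The nitrogen keeps its oxygen and its two methyl groups.

The product is `[CH2:9]=[CH:2][C@H:7]([O:8][N:3](C)C)c1ccncc1`, a neutral molecule with no formal charges. What is new in it is the oxygen link from the dimethylamino nitrogen to C7. C7 now bears that oxygen, one hydrogen, the pyridine ring and a terminal vinyl group made of C2 and C9, and it is drawn as a stereocentre of one definite hand.

B3LYP-D3(BJ)/def2-SVP for energies, geometries and harmonic frequencies alike, an ideal gas at 298.15 K and 1 atm; in this class one molecule passes through the saddle point, and barriers count from the reactant at its lowest located minimum.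

The Gibbs free energy of activation is the electronic barrier plus the changes in zero-point energy and thermal enthalpy, plus the entropy term, which is minus the temperature times the change in entropy.

This reaction's barrier: 9.0 kcal/mol in electronic energy, 7.4 kcal/mol in free energy; the correction is -1.6 kcal/mol.

In the 33 reactions counted for this class the median correction is -0.9 kcal/mol, four in five from -1.8 kcal/mol to -0.3 kcal/mol; here it lies inside that range.

What to try on a further reaction of the class: take off 0.9 kcal/mol, allow a margin of 0.9 kcal/mol; at least four cases in five stayed inside that.

For this reaction the median correction gives 8.1 kcal/mol, the computed barrier 7.4 kcal/mol: a gap of 0.7 kcal/mol, inside the margin.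

How often such an estimate holds was counted on some computed cases of the class; for further cases it may hold less often.

On the same geometries the more reliable ωB97M-V/def2-TZVP gives this step an electronic barrier of 20.3 kcal/mol.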